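`CC(=O)[CH:7]=[N+:3]=[N-:5].CO/[CH:9]=[CH:4]/C`

Two bonds have to be made here: C7-C9 forms, and N5-C4 forms. Nothing is broken outright. The partners are the diazo ketone `CC(=O)[CH:7]=[N+:3]=[N-:5]` and the enol ether `CO/[CH:9]=[CH:4]/C`. C7 is the diazo carbon, which also carries the acetyl group; N3 is the middle nitrogen and N5 the terminal one. In the enol ether, C9 bears the methoxy group and C4 bears the methyl group. C7 is joined to C9 and N5 to C4, so a ring closes, and the product is `CO[C@H:9]1[C@H:7](C(C)=O)[N:3]=[N:5][C@@H:4]1C`.

The bookkeeping around the two new bonds is read off the drawings. C7-N3 drops to a single bond. C9-C4 drops to a single bond. In the product the methoxy carbon C9 stands next to the acetyl-bearing C7, and the methyl-bearing C4 is attached to nitrogen.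

At the saddle point the reacting atoms C7, N3, N5, C4 and C9 form a ring of five atoms, and the acetyl carbonyl group is s-cis to the C7-N3 bond. This saddle point and the minima on both sides of it were optimised at B3LYP-D3(BJ)/def2-SVP in the gas phase. The other two levels are single points on those structures.

For somebody who wants to use a barrier from a paper, the questions are plain ones. How high is the climb from the two free molecules to this saddle point? By how much does that number differ when these structures are kept and the energy is taken at another level? Does each of the two other levels shift it the same way?

A word on the convention before any energy: what follows is electronic energy at B3LYP-D3(BJ)/def2-SVP in the gas phase wherever nothing else is named, with each barrier counted from the separated molecules.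

The shifts come before the barriers. Taking the M06-2X level as the opening case, going from B3LYP-D3(BJ)/def2-SVP to M06-2X/def2-TZVP//B3LYP-D3(BJ)/def2-SVP, in electronic energy in the gas phase, raises the barrier, counted from the separated molecules, by 7.0 kcal/mol. For the other single-point level, going from B3LYP-D3(BJ)/def2-SVP to ωB97X-D/def2-TZVP//B3LYP-D3(BJ)/def2-SVP, in electronic energy in the gas phase, raises the barrier, counted from the separated molecules, by 7.3 kcal/mol.

Now the barriers themselves, in that order of levels. At the geometry's own level the calculation finds a barrier of 19.4 kcal/mol in electronic energy above the separated molecules at B3LYP-D3(BJ)/def2-SVP in the gas phase. Next comes a barrier of 26.4 kcal/mol in electronic energy above the separated molecules at M06-2X/def2-TZVP//B3LYP-D3(BJ)/def2-SVP in the gas phase. The third value is a barrier of 26.7 kcal/mol in electronic energy above the separated molecules at ωB97X-D/def2-TZVP//B3LYP-D3(BJ)/def2-SVP in the gas phase.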